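Student: What happens in this step, bond by bond, and which groups sit at the reacting atoms?

Tutor: Let us take it patiently, beginning with the drawing: `C[S@@:5](=[O:1])[S:8][CH:7](C1CC1)C1CC1>>C[S:5][OH:1].C1CC1[C:7](C1CC1)=[S:8]`. C7 bears two cyclopropyl groups, each a ring of three carbons, and the hydrogen H7. S5 bears a methyl group and O1, and it is a stereocentre as drawn. S8 carries no group of its own and links C7 to S5.

The step drawn here, read from left to right, is a syn elimination of a thiosulfinate over five centres, giving a thiocarbonyl compound and a sulfenic acid.

The reactant `C[S@@:5](=[O:1])[S:8][CH:7](C1CC1)C1CC1` is the thiosulfinate, and it is neutral, as are both products. Now follow the hydrogen. H7 passes from carbon to oxygen: the H7-C7 bond breaks and the H7-O1 bond forms. The S8-S5 bond breaks as well, in the same step. C7-S8 rises to a double bond, and S5-O1 drops to a single bond. At the saddle point, the reacting atoms H7, O1, S5, S8 and C7 form a ring of five atoms. The sulfenic acid `C[S:5][OH:1]` has S5 bonded to O1, and O1 bonded to the former H7. The thiocarbonyl compound `[S:8]=[C:7](C1CC1)C1CC1` holds S8 on C7.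

The structures are the gas-phase ones throughout, and a solvent model is laid on them in single-point calculations; the zero of every barrier is the reactant at its lowest located minimum; one level serves throughout, B3LYP-D3(BJ)/def2-SVP, and the energies are electronic. For this step a barrier of 13.3 kcal/mol in the gas phase stands beside one of 15.7 kcal/mol in a conductor-like polarizable continuum model of acetonitrile; that makes a shift of +2.4 kcal/mol. With 89 steps of this class counted, the shift of the barrier has +0.9 kcal/mol as its median and +0.1 kcal/mol to +1.5 kcal/mol as the span of eight in ten; this step belongs to those counted and lies above that span. As for a further step of this class, the estimate of the barrier in the conductor-like model of acetonitrile is the value in the gas phase plus 0.9 kcal/mol; that estimate has a margin of 0.8 kcal/mol, the farthest that the span runs from its median; the margin is as wide as the shift scatters in the class and says nothing of a model's accuracy; at 0.8 kcal/mol the margin is over half of the median's 0.9 kcal/mol: the rule says which way the barrier shifts rather than how far. This step's barrier by the rule is 13.3 kcal/mol plus 0.9 kcal/mol, which is 14.2 kcal/mol, while the conductor-like model of acetonitrile gives 15.7 kcal/mol, a distance of 1.5 kcal/mol, outside the margin; with nothing added the gap would be 2.4 kcal/mol. Oxidised sulfur needs a larger basis than def2-SVP. B3LYP-D3(BJ)/def2-SVP puts this step's gas-phase barrier too low: on the same geometries ωB97M-V/def2-TZVP gives 27.3 kcal/mol.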